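A: Take the groups around the reacting carbons in `CC[C@:2]1(C)[C:9](=O)[CH:5]=[C:3]1C>>CC/[C:2](C)=[C:3](/C)[CH:5]=[C:9]=O`. C2 carries an ethyl group and a methyl group, C3 carries a methyl group, C5 carries one hydrogen, and C9 carries the carbonyl oxygen.

B: And the ring?

A: The reactant is a cyclobutenone: a four-membered ring of C2, C9, C5 and C3, all carbon, with its double bond between C5 and C3.

B: So C2 is a quaternary centre, set between the carbonyl carbon C9 and the alkene carbon C3. Which bond goes?

A: Compare the two ends of the arrow. C2 and C9 share a bond in the reactant and none in the product, so C9-C2 breaks and the ring opens.

B: That leaves C2 with three neighbours. What becomes of the other ring bonds?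

A: C3-C2 rises to a double bond, C5-C3 drops to a single bond, and C9-C5 rises to a double bond.

B: And C9 ends up where?

A: C9 has double bonds to both C5 and its oxygen, so the product is a ketene, joined through C5 to a tetrasubstituted alkene.

B: Does the drawn product fix anything at that alkene?

A: Yes: the ethyl group on C2 and the methyl group on C3 stand on opposite sides of the double bond. C2 is a stereocentre in the reactant and an alkene carbon in the product.

B: One molecule in, one molecule out, one bond broken. How high is the barrier to that opening?

A: Energies are electronic, at B3LYP-D3(BJ)/def2-SVP; the barrier is counted from the minimum at the reactant end of the path; each number in a solvent rests on single points at the gas-phase geometries and is set against the gas phase; 0.5 kcal/mol or less counts as about the same.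

B: The calculation gives a barrier of 28.9 kcal/mol in the gas phase.

A: For acetonitrile, the conductor-like model raises the barrier by 2.0 kcal/mol; SMD raises it by 2.0 kcal/mol.

B: For toluene, the conductor-like model raises the barrier by 1.1 kcal/mol; SMD raises it by 1.0 kcal/mol.

A: In the conductor-like model the barrier comes out 0.9 kcal/mol higher in acetonitrile than in toluene.

B: The charges are IAO charges.

A: The labelled atoms are the ring carbons C2, C3, C5 and C9 of the reactant as drawn; C9-C2 breaks, C9-C5 rises to a double bond, C3-C2 rises to a double bond, and C5-C3 drops to a single bond.

B: At the transition state the labelled atoms bear 0.15 e more charge, signs aside, than at the reactant end of the path.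

A: Of every 100 steps computed alike whose labelled atoms bear over 0.10 e more charge, signs aside, at the transition state, acetonitrile in the conductor-like model lowers the barrier in 64, leaves it about the same in 20 and raises it in 16: this step is one of the 16 with the higher barrier; in SMD acetonitrile raises this step's barrier.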